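`F/[CH:2]=[CH:6]/[CH:7]=[CH2:4].N#C/[CH:8]=[CH:1]/Cl>>N#C[C@H:8]1[C@@H:2](F)[CH:6]=[CH:7][CH2:4][C@@H:1]1Cl`

`C/[CH:2]=[CH:6]/[CH:7]=[CH2:4].N#C/[CH:8]=[CH:1]/Cl>>C[C@H:2]1[CH:6]=[CH:7][CH2:4][C@H:1](Cl)[C@H:8]1C#N`

Each of the two reactions drawn here, read from left to right, is a Diels-Alder reaction.

The single change between the two structures is the group on C2: a fluorine atom in the fluoro member, a methyl group in the methyl member. Each diene is an open chain of four carbons, with double bonds C6-C2 and C4-C7 joined by the single bond C7-C6. C6 and C7 are the inner carbons of this chain, and C4 is a methylene end. The partner in both members is the same alkene, with its double bond between C8 and C1; C8 carries a cyano group and C1 a chlorine atom. In both members two new bonds form, C4-C1 and C2-C8. No pair of atoms comes apart: C6-C2, C4-C7 and C1-C8 each drops to a single bond, and C7-C6 rises to a double bond. The varied group sits directly on a reacting atom: C2 gains the bond to C8. Each product is a cyclohexene, a ring of six carbons running C8, C2, C6, C7, C4, C1, and all three substituents stay on the atoms that carried them.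

Each structure is the one optimised in the gas phase, with the solvent model added by a single-point calculation; electronic energy and the level B3LYP-D3(BJ)/def2-SVP apply to every barrier here; gaps of 1.0 kcal/mol or less are left uncalled; either member's barrier starts from the separated molecules. In the gas phase one finds a barrier of 13.9 kcal/mol for the fluoro member and of 13.1 kcal/mol for the methyl member; at 0.8 kcal/mol apart the two are too close to call. The fluoro member's barrier stands at 14.1 kcal/mol and the methyl member's at 13.0 kcal/mol in a conductor-like polarizable continuum model of acetonitrile; the methyl member's is the lower by 1.1 kcal/mol. The change from the gas phase to the conductor-like model of acetonitrile moves the fluoro member's barrier by +0.2 kcal/mol and the methyl member's by -0.1 kcal/mol: the gap (the methyl member's barrier less the fluoro member's) goes from -0.8 kcal/mol to -1.1 kcal/mol and so moves by 0.3 kcal/mol. Across 3,459 counted pairs of 3,704 reactions in this class, the sizes of the moves have these medians: 0.8 kcal/mol for a barrier, 0.4 kcal/mol for a gap; for eight of ten gaps the move is 1.0 kcal/mol or less; where the gap is called in the gas phase, in 2,014 pairs, the order holds in the conductor-like model of acetonitrile in 1,714, turns in 3 and is too close to call in 297; the count takes in this pair too. When a further pair of the class is taken up, the estimate of the gap in the conductor-like model of acetonitrile is the gap in the gas phase, to within 1.0 kcal/mol in eight cases of ten; a single barrier is another matter: its median move, 0.8 kcal/mol, is at least twice the gap's, 0.4 kcal/mol; how true the continuum model is lies outside these numbers. Worked on this pair: a move of 0.3 kcal/mol, within the allowance of 1.0 kcal/mol; too close to call in the gas phase, the pair's order is called in the conductor-like model of acetonitrile: the methyl member has the lower barrier.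

How often such an estimate holds was counted on some computed cases of the class; for further cases it may hold less often.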